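`[CH2:4]=[N+:2]=[N-:9].c1ccc([C:8]#[CH:6])nc1>>c1ccc([C:8]2=[CH:6][N:9]=[N:2][CH2:4]2)nc1`

`[CH2:4]=[N+:2]=[N-:9].CC(C)[C:8]#[CH:6]>>CC(C)[C:8]1=[CH:6][N:9]=[N:2][CH2:4]1`

The two reactions shown share their class: either one, taken from left to right as drawn, is a 1,3-dipolar cycloaddition of a diazo compound to an alkyne.

Both the 2-pyridyl member and the isopropyl member start from the same diazo compound, a chain of C4, N2 and N9 with a positive charge drawn on N2 and a negative charge on N9. Its partner on the left-hand side is in each case a terminal alkyne, C8 triple-bonded to C6, with a hydrogen on C6. The right-hand side of each member is one molecule, a five-membered ring of C4, N2, N9, C6 and C8, with both formal charges gone. The ring has two bonds that the left-hand side lacks: C4-C8 forms, and N9-C6 forms. C4-N2 drops to a single bond, and C8-C6, a triple bond on the left, is a double bond on the right. No bond between labelled atoms is gone outright. What differs is the group on C8: the 2-pyridyl member carries a pyridine ring, attached through the ring carbon next to its nitrogen, and the isopropyl member carries an isopropyl group, attached through its central carbon. On the left-hand side this group stands on the alkyne carbon C8, on the right-hand side on the ring carbon C8, an atom whose bonds change.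

Two reaction energies within 1.0 kcal/mol of each other are too close to call; otherwise the more negative one is named as the lower; both reaction energies are defined alike: the difference between the separate, relaxed molecules of the two sides, with the left-hand side subtracted; the same structures, those optimised at B3LYP-D3(BJ)/def2-SVP, are used at both levels; the reaction energies compared are electronic ones, for the gas phase.

Taken at B3LYP-D3(BJ)/def2-SVP, the reaction energy is -58.8 kcal/mol in the 2-pyridyl member's case and -54.2 kcal/mol in the isopropyl member's; the two differ by 4.6 kcal/mol, with the 2-pyridyl member the lower.

The 2-pyridyl member has a reaction energy of -60.0 kcal/mol at ωB97M-V/def2-TZVP, the isopropyl member one of -56.0 kcal/mol: the 2-pyridyl member is lower in reaction energy by 4.0 kcal/mol.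

Subtracting the 2-pyridyl member's reaction energy from the isopropyl member's gives the energy of a formal exchange: the isopropyl member's reaction forwards, the 2-pyridyl member's backwards.

From B3LYP-D3(BJ)/def2-SVP to ωB97M-V/def2-TZVP, -1.2 kcal/mol is the shift of the 2-pyridyl member's reaction energy and -1.8 kcal/mol that of the isopropyl member's; with its sign, the difference is +4.6 kcal/mol before and +4.0 kcal/mol after the change, 0.6 kcal/mol apart.

The count for this class covers 566 pairs built from 491 reactions: one reaction energy shifts by 2.5 kcal/mol and a pair's difference by 0.5 kcal/mol (median sizes); in eight pairs out of ten the difference changes by 1.4 kcal/mol at most; ranking is possible at B3LYP-D3(BJ)/def2-SVP for 448 pairs: at ωB97M-V/def2-TZVP the ranking comes out the same in 405, opposite in 11, too close to call in 32; this pair is one of the pairs counted for the class.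

For a pair of the class that was not counted, the difference at B3LYP-D3(BJ)/def2-SVP is kept as the estimate at ωB97M-V/def2-TZVP, with 1.4 kcal/mol either way covering eight cases out of ten; of the 448 ranked pairs the ranking survives in 405; a difference changes by 0.5 kcal/mol in the median, a reaction energy on its own shifts by 2.5 kcal/mol: at least twice as much; agreement between the two settings is counted; the accuracy of either level is a separate matter.

The rule, applied to this pair, misses by 0.6 kcal/mol, within the 1.4 kcal/mol allowed; at B3LYP-D3(BJ)/def2-SVP as at ωB97M-V/def2-TZVP, the lower reaction energy belongs to the 2-pyridyl member.

How often such an estimate holds was counted on some computed cases of the class; for further cases it may hold less often.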